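`C[C:1](O)=[O:9].[H]/[N:4]=[C:8](/C)N`

Methyl and hydroxyl groups sit on C1, and methyl and amino groups sit on C8, in the reaction as drawn: `C[C:1](O)=[O:9].[H]/[N:4]=[C:8](/C)N>>C[C@@:1]1(O)[O:9][C@@:8](C)(N)[NH:4]1`. The class of this step gathers steps that start from two molecules, drawn from a public data set and recomputed alike, in each of which, as here, a carbon-nitrogen bond forms, a carbon-oxygen bond forms, a carbon-nitrogen double bond becomes a single bond and a carbon-oxygen double bond becomes a single bond. Of a structure only the changing bonds, and which of them have an atom in common, decide on membership; 9 non-hydrogen atoms is the largest member's size. C1 is the carboxyl carbon of acetic acid, doubly bonded to O9, its carbonyl oxygen. C8 is the central carbon of acetamidine, doubly bonded to N4, its imine nitrogen, which bears one hydrogen. Two new bonds join the molecules: C1-N4 forms between the carboxyl carbon and the imine nitrogen, and O9-C8 forms between the carbonyl oxygen and the amidine carbon. In the same step, C1-O9 drops to a single bond and C8-N4 drops to a single bond. At the saddle point the reacting atoms form a ring of four atoms. The product holds a new ring of four atoms, with one oxygen and one nitrogen between its two carbons: C1 now bears a methyl group and a hydroxyl group beside its ring oxygen and ring nitrogen, C8 a methyl group and an amino group beside the same two ring atoms, and N4 one hydrogen. Gas phase, electronic energies, barriers from the separated molecules; the geometries come from B3LYP-D3(BJ)/def2-SVP. From B3LYP-D3(BJ)/def2-SVP to ωB97M-V/def2-TZVP this step's barrier goes from 35.4 kcal/mol to 36.1 kcal/mol: by +0.7 kcal/mol. Over 88 steps of the class, computed alike, that change has a median of +1.0 kcal/mol; its middle eight tenths run from -0.4 kcal/mol to +2.4 kcal/mol: this step lies inside that span. Here the allowance outweighs the class's median move, +1.0 kcal/mol; for a next step of this class computed alike, add the class's median to its barrier at B3LYP-D3(BJ)/def2-SVP and allow 1.4 kcal/mol either way for the barrier at ωB97M-V/def2-TZVP: eight of ten or more of the counted steps lay inside. This step's own barriers, 35.4 kcal/mol at B3LYP-D3(BJ)/def2-SVP and 36.1 kcal/mol at ωB97M-V/def2-TZVP, differ by 0.7 kcal/mol; adding the median gives 36.4 kcal/mol and leaves 0.3 kcal/mol: within the allowance. The 88 steps counted include this step.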